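`C[N:1]([NH2:4])[CH2:6][CH:8]=O`

Note to self, on this step: the bonds change in a ring of four reacting atoms at the saddle point, N1, N4, C8 and C6. The step as drawn is `C[N:1]([NH2:4])[CH2:6][CH:8]=O>>C[N:1]=[CH2:6].O=[CH:8][NH2:4]`.

Read the left side, `C[N:1]([NH2:4])[CH2:6][CH:8]=O`, atom by atom. N1 carries a methyl group, the amino nitrogen N4 and the methylene carbon C6, and C6 is joined to the carbonyl carbon C8. On the right side, C6 is doubly bonded to N1 in `[CH2:6]=[N:1]C`, and N4 sits on C8 in `[NH2:4][CH:8]=O`, with the oxygen still on C8. Two bonds break, N1-N4 and C6-C8. One new bond forms, N4-C8. C6-N1 rises to a double bond. So the amino group passes from N1 to C8, and the molecule splits into two products.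

The saddle point and the minima on both sides were optimised at B3LYP-D3(BJ)/def2-SVP in the gas phase. Every other level here is a single point on those geometries. How high is the barrier at each level? What does each level give for the reaction energy? And how far does each barrier stand from the one at the geometry's own level?

For the notes, energies are given in electronic energy at B3LYP-D3(BJ)/def2-SVP in the gas phase, unless something else is named, and a barrier is counted from the minimum at the reactant end of the path. The optimised saddle point carries a barrier of 57.1 kcal/mol in electronic energy above the minimum at the reactant end of the path at B3LYP-D3(BJ)/def2-SVP in the gas phase. The first single point yields a barrier of 57.4 kcal/mol in electronic energy above the minimum at the reactant end of the path at B3LYP/def2-SVP//B3LYP-D3(BJ)/def2-SVP in the gas phase. The second one yields a barrier of 63.9 kcal/mol in electronic energy above the minimum at the reactant end of the path at M06-2X/def2-TZVP//B3LYP-D3(BJ)/def2-SVP in the gas phase. The third and last one yields a barrier of 62.5 kcal/mol in electronic energy above the minimum at the reactant end of the path at ωB97M-V/def2-TZVP//B3LYP-D3(BJ)/def2-SVP in the gas phase.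

Now the two ends of the path, in the same order. The optimised minima give a reaction energy in electronic energy between the minima at the two ends of the path at B3LYP-D3(BJ)/def2-SVP in the gas phase that comes to -27.2 kcal/mol. The first single point brings a reaction energy in electronic energy between the minima at the two ends of the path at B3LYP/def2-SVP//B3LYP-D3(BJ)/def2-SVP in the gas phase that comes to -29.2 kcal/mol. The second brings a reaction energy in electronic energy between the minima at the two ends of the path at M06-2X/def2-TZVP//B3LYP-D3(BJ)/def2-SVP in the gas phase that comes to -24.4 kcal/mol. The third brings a reaction energy in electronic energy between the minima at the two ends of the path at ωB97M-V/def2-TZVP//B3LYP-D3(BJ)/def2-SVP in the gas phase that comes to -24.7 kcal/mol.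

Back to the barrier, for the shifts, level by level. Going from B3LYP-D3(BJ)/def2-SVP to B3LYP/def2-SVP//B3LYP-D3(BJ)/def2-SVP, in electronic energy in the gas phase, moves the barrier, counted from the minimum at the reactant end of the path, by 0.3 kcal/mol, which counts as about the same. Next, going from B3LYP-D3(BJ)/def2-SVP to M06-2X/def2-TZVP//B3LYP-D3(BJ)/def2-SVP, in electronic energy in the gas phase, raises the barrier, counted from the minimum at the reactant end of the path, by 6.8 kcal/mol. And to close the list, going from B3LYP-D3(BJ)/def2-SVP to ωB97M-V/def2-TZVP//B3LYP-D3(BJ)/def2-SVP, in electronic energy in the gas phase, raises the barrier, counted from the minimum at the reactant end of the path, by 5.5 kcal/mol.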